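Student: What has to happen to the bonds in `C[C:5]#[N+:2][CH2-:6].C[C:1]#[C:3]c1c(F)c(F)c(F)c(F)c1F>>C[C:5]1=[N:2][CH2:6][C:1](C)=[C:3]1c1c(F)c(F)c(F)c(F)c1F`, and what barrier does this step have?

Tutor: The two bonds to be made are C5-C3 and C6-C1, and what has to be given up is one of the three bonds of C3-C1. The step drawn here, read from left to right, is a 1,3-dipolar cycloaddition of a nitrile ylide to an alkyne. The ylide is the three-atom chain C5, N2, C6. C5 carries a methyl group and is joined to N2 by a triple bond. N2 bears the formal positive charge. C6 is a methylene end with the formal negative charge, held to N2 by a single bond. The other partner is an alkyne whose triple bond joins C1 and C3. C1 carries a methyl group, and C3 carries a benzene ring with fluorine on each of its five other positions. As drawn, the methylene end C6 meets the methyl-bearing C1, and C5 meets the ring-bearing C3. What is new in the product is an uncharged five-membered ring of C5, N2, C6, C1 and C3, with a double bond from C5 to N2 and a double bond between C3 and C1. In that ring, C5 bears its methyl group, C3 the fluorinated ring, C1 its methyl group and C6 two hydrogens. Barriers from the complex of the two partners, in electronic energy, in the gas phase, on geometries optimised at B3LYP-D3(BJ)/def2-SVP. This step's barrier reads 12.8 kcal/mol at B3LYP/def2-SVP and 12.3 kcal/mol at B3LYP-D3(BJ)/def2-SVP, a move by -0.5 kcal/mol. That move has a median of -1.7 kcal/mol in its class (42 steps computed alike) and runs from -2.8 kcal/mol to -0.5 kcal/mol in eight of ten: this step lies at the upper edge of that span. The barrier at B3LYP-D3(BJ)/def2-SVP of a next step computed alike is estimated by its barrier at B3LYP/def2-SVP with the class's median added, give or take 1.2 kcal/mol: eight of ten or more of the counted steps lay inside. With nothing added this step's barriers at B3LYP/def2-SVP and at B3LYP-D3(BJ)/def2-SVP lie 0.5 kcal/mol apart; the sum with the median, 11.1 kcal/mol, is 1.2 kcal/mol off, within the allowance; for this one step adding the median widens the miss. This step is one of the 42 steps counted.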